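Drawn with its labels, the step reads `c12c([CH:4]=[O:6])cn(CCCOc3ccc(cc3)Cl)c2cccc1.c1cc(N2N=C3CCCN3[C:3]2)ccc1.CO>>n1(CCCOc2ccc(cc2)Cl)cc(c2c1cccc2)[C@@H:4]([O-:6])[c:3]1n2c(n[n+]1-c1ccccc1)CCC2.CO`. C4 is the aldehyde carbon: it carries one hydrogen and O6, and its third neighbour is a ring carbon of the substrate. The nitrogen of that ring bears a three-carbon chain ending in a chlorophenoxy group. C3 of the phenyltriazolylidene, `N1=C2N(CCC2)[C]N1c1ccccc1`, sits between two ring nitrogens. One of them bears the phenyl group; the other belongs to a second ring, a five-membered one. The methanol appears on both sides as drawn, with no bond to either partner. The change drawn is an addition of an N-heterocyclic carbene to an aldehyde, with methanol beside the oxygen.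

In the product, C4-C3 is a new bond and O6-C4 becomes single. O6 carries a negative formal charge there, and the nitrogen bearing the phenyl group carries a positive one. The drawing settles which atoms are joined, and it gives neither a distance nor an energy. So what has to be known?

First, how close do C4 and C3 stand at the transition state? The computed structure shows C4-C3 measuring 1.97 Å in the transition structure, set beside C4-C3 measuring 1.52 Å at the product end. Distance is one measure; for the second, the bond orders are of Wiberg's kind, computed with GFN2-xTB. How much has each of the two bonds changed in that one structure? The computation finds C4-C3 with a bond order of 0.42 in the transition structure and O6-C4 with a bond order of 1.49.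

Two questions remain: how high is the saddle point, and where does the step finish? Both geometries and energies rest on a neural network potential named OrbMol v2. The potential was trained to match ωB97M-V/def2-TZVPD. A small network taught on like steps at the potential's target DFT level adjusted the electronic energies and left the geometries unchanged. Here the measure is gas-phase electronic energy, from the path's first minimum; at the start of the path the molecules form a single complex. This step has a barrier that comes to 14.1 kcal/mol. Beside it stands an energy change of 1.2 kcal/mol between the two end minima, where the products remain together as one complex. Just one starting arrangement and conformer of the partners was followed. A hydrogen bond that is not drawn joins a hydroxyl hydrogen of the methanol to O6 at all three points.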